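Which bonds have to be made and broken in `C[S:7]C1CC1.N#Cc1cccc([C:3](=[O:5])[O:4][OH:6])c1>>C[S@:7](C1CC1)=[O:6].N#Cc1cccc([C:3]([OH:5])=[O:4])c1`? S7-O6 and H6-O5 form, while O6-H6 and O6-O4 break.

The step drawn here, read from left to right, is an oxidation of a sulfide or thiophene at sulfur by a peracid.

Which molecule brings which atoms? The sulfide `C[S:7]C1CC1` brings S7. This sulfur carries two carbon groups, a methyl group and a cyclopropyl group. The cyclopropyl group is a three-membered carbon ring. The peracid `N#Cc1cccc(C(=O)OO)c1` brings the other five named atoms.

How are those five atoms joined? A chain runs from C3 through O4 to O6, and O6 bears H6. C3 also carries O5 as its carbonyl oxygen, and its remaining bond goes to a benzene ring. That ring bears a cyano group, meta to the carbon that holds C3. O6 is the end of the chain, with O4 on one side and H6 on the other.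

What becomes of the sulfur? S7 keeps its methyl group and its cyclopropyl group and takes up O6. The product `C[S@@:7](=[O:6])C1CC1` is a sulfoxide, with S7-O6 drawn as a double bond. It is drawn with a defined configuration at S7, which now bears three different groups.

What becomes of the peracid? It gives up O6 but keeps H6, which passes from O6 to O5. O4 has lost its link to O6 and stays on C3 alone, and O4-C3 rises to a double bond. C3-O5 drops to a single bond. The two oxygens on C3 have thus exchanged their roles: O5 is now the hydroxyl oxygen and O4 the carbonyl oxygen. The product `N#Cc1cccc(C(=O)O)c1` is a carboxylic acid, and its benzene ring and cyano group stand as they stood in the peracid.

How many of these changes belong to one step? All six, the two bonds formed, the two broken and the two changes of order on C3, are drawn in the same step, between the same two partners.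

How far have the bonds come at the saddle point, and where does this step stand among its like?

Counted from the complex of the two partners, the energies are electronic, at B3LYP-D3(BJ)/def2-SVP in the gas phase; how far a bond has come is measured by the share made of its change in Wiberg bond order from end to end of the path. The barrier comes to 9.6 kcal/mol, the reaction energy to -45.8 kcal/mol. The saddle point in numbers: S7-O6 2.26 Å (bond order 0.37), H6-O5 1.75 Å (bond order 0.10), O6-H6 0.99 Å (bond order 0.75) and O6-O4 1.75 Å (bond order 0.58).

20%: so far, on the mean, the four forming and breaking bonds have come at the saddle point; over 74 steps of the class, computed alike, the median is 26%, and the middle eight tenths run from 22% to 32%: this step lies under the lower end of that span. These steps split at their median reaction energy, -41.7 kcal/mol: the more downhill half has its saddle points at a median of 24%, the other half at 28%: in this class the bonds have come less far at the saddle points of the more downhill steps; this step is of the more downhill half. Three classes, computed alike and ordered by their median reaction energies, each with that median and, behind it, the median of how far the bonds have come at its saddle points: this step's own class, 74 steps: -41.7 kcal/mol, 26%; 32 steps of the kind a Diels-Alder reaction of a 2-pyrone with an alkene: -13.6 kcal/mol, 40%; 34 steps of the kind a sulfoxide syn elimination: +1.1 kcal/mol, 50%. Within 6 points of the median of this step's class: there lie eight of ten or more of its steps, and so much a next step of the class has to allow for; less far the more downhill that next step is. A basis as small as def2-SVP describes oxidised sulfur poorly. On the same geometries the more reliable ωB97M-V/def2-TZVP gives this step a reaction energy of -55.9 kcal/mol. At ωB97M-V/def2-TZVP the median reaction energy for this step's class would be about -52 kcal/mol in place of -41.7 kcal/mol. At ωB97M-V/def2-TZVP the median reaction energy for the Diels-Alder reaction of a 2-pyrone with an alkene would be about -21 kcal/mol in place of -13.6 kcal/mol. At ωB97M-V/def2-TZVP the median reaction energy for the sulfoxide syn elimination would be about +10 kcal/mol in place of +1.1 kcal/mol.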